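`O=[C:5]=[CH:4]F.CCC(C)=[C:9]=[O:7]`

Bonds C4-C9, C5-O7, C4-C5 and C9-O7 are the ones to look at in `O=[C:5]=[CH:4]F.CCC(C)=[C:9]=[O:7]>>CC/C(C)=[C:9]1/[C@H:4](F)[C:5](=O)[O:7]1`. The step drawn here, read from left to right, is a [2+2] cycloaddition of two ketenes to a 4-alkylidene beta-lactone (the diketene type). The left side holds two separate molecules, fluoroketene and ethylmethylketene. Fluoroketene has its central carbon, C5, double-bonded to C4, the carbon that bears fluorine and hydrogen. Ethylmethylketene has its central carbon, C9, double-bonded to O7, and its remaining double bond leads to the carbon with the ethyl and methyl groups. The right side is a single molecule, with a four-membered ring of three carbons and one oxygen. C4-C9 forms between the fluorine-bearing carbon of one ketene and the central carbon of the other. C5-O7 is a new bond as well, from the central carbon of fluoroketene to the oxygen of ethylmethylketene. No bond breaks outright: C4-C5 drops to a single bond, and C9-O7 drops to a single bond. C5 becomes the carbonyl carbon of a lactone, with O7 as its ester oxygen. C9 becomes a ring carbon with an exocyclic double bond; as drawn, the ethyl group stands on the side of O7 and the methyl group on the side of C4. C4 becomes a stereocentre, drawn as one configuration. A single level serves throughout, B3LYP-D3(BJ)/def2-SVP in the gas phase, for geometries and harmonic frequencies too; the class is one in which two molecules become one; both reaction energies are differences between the separate, relaxed molecules of the two sides, product side less reactant side. In electronic energy the reaction energy is -43.1 kcal/mol, with zero-point energy -38.8 kcal/mol: this step's correction comes to +4.3 kcal/mol. Every vibration keeps some energy even at absolute zero, its zero-point energy; where two molecules join, part of their translation and rotation turns into new vibrations, which add to the product side's zero-point energy. Leaving the class aside and counting all 22,029 computed steps in which two molecules become one, none larger than 28 non-hydrogen atoms, around a median of +4.5 kcal/mol, four in five of the corrections lie from +3.4 kcal/mol to +5.6 kcal/mol; so a step of no known class is estimated by its electronic reaction energy plus 4.5 kcal/mol, with 1.1 kcal/mol as the margin. That margin comes from the classes counted, most of them cycloadditions, and holds less often outside them. +4.1 kcal/mol is the median correction of 134 counted steps of this one class; four in five of them lie from +3.8 kcal/mol to +4.7 kcal/mol; this step lies inside that range. The reaction energy with zero-point energy of a further step of this class is estimated by its electronic reaction energy plus 4.1 kcal/mol, the margin being 0.6 kcal/mol (how far that range reaches from its median); the margins told here describe the correction's spread, not the reaction energy's accuracy. This step by the coarser rule: -38.6 kcal/mol, against -38.8 kcal/mol from the calculation, a gap of 0.2 kcal/mol, inside that rule's margin of 1.1 kcal/mol. The class's rule yields -43.1 kcal/mol plus 4.1 kcal/mol, that is -39.0 kcal/mol, and leaves 0.2 kcal/mol to the computed -38.8 kcal/mol: inside the class's margin of 0.6 kcal/mol; the two estimates are equally close.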